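`N#Cc1cccc(/[CH:2]=[CH:7]/[CH2:8][B:5]2OCCO2)c1`

An aryl ring carrying a cyano group sits on C2, and the boron atom B5 sits on the methylene carbon C8 at the other end of a three-carbon chain, in the reaction `N#Cc1cccc(/[CH:2]=[CH:7]/[CH2:8][B:5]2OCCO2)c1>>N#Cc1cccc([C@@H:2]([CH:7]=[CH2:8])[B:5]2OCCO2)c1`. The step drawn here, read from left to right, is a 1,3-borotropic shift of an allylboron compound. The reactant is a neutral allylboron compound in which C2, C7 and C8 make up the allyl unit: C2 and C7 share a double bond drawn trans, each of them bears one hydrogen, and C8 bears two hydrogens. The cyano group stands meta to the chain on the benzene ring. B5 is part of a five-membered dioxaborolane ring, made of boron, two oxygen atoms and the two methylene carbons of an ethylene glycol unit, so boron carries two oxygen atoms and one carbon. That ring appears unchanged on both sides of the arrow, as do the benzene ring and the cyano group. Four bonds change between the labelled atoms. B5-C2 forms, and B5-C8 breaks. C8-C7 rises to a double bond, and C7-C2 drops to a single bond. Every hydrogen stays on its carbon. The product is the isomer with boron on the benzylic carbon: C2 now bears B5, the aryl ring, one hydrogen and C7, and is a stereocentre drawn with one configuration, while C7 and C8 make up a terminal vinyl group with C8 as its methylene end. On geometries from B3LYP-D3(BJ)/def2-SVP throughout: electronic energies in the gas phase, with barriers from the reactant at its lowest located minimum. +1.5 kcal/mol: by so much this step's barrier moves from M06-2X/def2-TZVP, 38.9 kcal/mol, to ωB97M-V/def2-TZVP, 40.4 kcal/mol. The 47 steps of its class computed alike show +1.5 kcal/mol in the median for that change, eight of ten between +1.2 kcal/mol and +1.7 kcal/mol: this step lies inside that span. What to allow for on a next step of this class computed alike: 0.3 kcal/mol around the barrier at M06-2X/def2-TZVP with the class's median added, as in eight of ten or more of these steps. For this step the sum is 40.4 kcal/mol and the barrier at ωB97M-V/def2-TZVP 40.4 kcal/mol: 0.0 kcal/mol apart, within the allowance.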